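Notes to self on this one. Bonds to make and break in `COC(=O)[CH:2]=[N+:9]=[N-:4].O=[N+]([O-])[C:5]1=[CH:7]CCC1>>COC(=O)[C@@H:2]1[N:9]=[N:4][C@@H:7]2CCC[C@:5]12[N+](=O)[O-]`: C2-C5 and N4-C7 are the two new bonds. C2-N9 drops to a single bond, and C5-C7 drops to a single bond. N9-N4 is drawn double on both sides. C2 carries the ester group and one hydrogen, and N4 is the end atom of the chain C2, N9, N4. C5 carries the nitro group, C7 carries one hydrogen, and both of them belong to the five-membered carbon ring. In the product a new ring runs through C2, N9, N4, C7 and C5, and C5 and C7 are shared by both rings.

The step drawn here, read from left to right, is a 1,3-dipolar cycloaddition of a diazo compound to an alkene.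

At the saddle point the reacting atoms form a ring of five atoms, and the arrangement is s-cis: the oxygen of the carbonyl group on C2 lies on the same side of its bond to C2 as the double bond C2-N9. That saddle point and the minima on both sides were optimised at B3LYP-D3(BJ)/def2-SVP, and every other level here is a single point on those geometries. Open questions: how high is the barrier at the geometry's own level, what does each other level do to that number, and what becomes of the reaction energy from level to level?

For what comes next, energies are given in electronic energy at B3LYP-D3(BJ)/def2-SVP in the gas phase and a barrier is counted from the separated molecules, unless something else is named.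

Start with a change of basis set alone: in electronic energy in the gas phase, the change from B3LYP-D3(BJ)/def2-SVP to B3LYP-D3(BJ)/6-31G(d)//B3LYP-D3(BJ)/def2-SVP moves the barrier, counted from the separated molecules, by 0.7 kcal/mol: the two values count as about the same. Next come two levels that share one functional and differ in basis set. With the first of the pair, in electronic energy in the gas phase, the change from B3LYP-D3(BJ)/def2-SVP to M06-2X/6-311+G(d,p)//B3LYP-D3(BJ)/def2-SVP raises the barrier, counted from the separated molecules, by 3.6 kcal/mol. With the second, in electronic energy in the gas phase, the change from B3LYP-D3(BJ)/def2-SVP to M06-2X/def2-TZVP//B3LYP-D3(BJ)/def2-SVP raises the barrier, counted from the separated molecules, by 7.2 kcal/mol. Two levels remain, each with a functional of its own. Taking the first of these, in electronic energy in the gas phase, the change from B3LYP-D3(BJ)/def2-SVP to ωB97M-V/def2-TZVP//B3LYP-D3(BJ)/def2-SVP raises the barrier, counted from the separated molecules, by 5.4 kcal/mol. For the last one, in electronic energy in the gas phase, the change from B3LYP-D3(BJ)/def2-SVP to ωB97X-D/def2-SVP//B3LYP-D3(BJ)/def2-SVP raises the barrier, counted from the separated molecules, by 3.4 kcal/mol.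

And the barriers themselves, in that same order? One set of structures, the saddle point and the minima on both sides as optimised at B3LYP-D3(BJ)/def2-SVP, gives a barrier in electronic energy above the separated molecules in the gas phase of 9.6 kcal/mol at B3LYP-D3(BJ)/def2-SVP, 8.9 kcal/mol at B3LYP-D3(BJ)/6-31G(d), 13.2 kcal/mol at M06-2X/6-311+G(d,p), 16.8 kcal/mol at M06-2X/def2-TZVP, 15.0 kcal/mol at ωB97M-V/def2-TZVP and 13.0 kcal/mol at ωB97X-D/def2-SVP.

Now the reaction energies, level by level in the same order. The step starts from a reaction energy that comes to -28.3 kcal/mol in electronic energy between the separate, relaxed molecules of the two sides at B3LYP-D3(BJ)/def2-SVP in the gas phase. The change of basis set alone brings a reaction energy that comes to -30.3 kcal/mol in electronic energy between the separate, relaxed molecules of the two sides at B3LYP-D3(BJ)/6-31G(d)//B3LYP-D3(BJ)/def2-SVP in the gas phase. The pair sharing one functional has a reaction energy that comes to -32.3 kcal/mol in electronic energy between the separate, relaxed molecules of the two sides at M06-2X/6-311+G(d,p)//B3LYP-D3(BJ)/def2-SVP in the gas phase. Its second member has a reaction energy that comes to -27.9 kcal/mol in electronic energy between the separate, relaxed molecules of the two sides at M06-2X/def2-TZVP//B3LYP-D3(BJ)/def2-SVP in the gas phase. Next in line stands a reaction energy that comes to -32.9 kcal/mol in electronic energy between the separate, relaxed molecules of the two sides at ωB97M-V/def2-TZVP//B3LYP-D3(BJ)/def2-SVP in the gas phase. The list closes with a reaction energy that comes to -35.1 kcal/mol in electronic energy between the separate, relaxed molecules of the two sides at ωB97X-D/def2-SVP//B3LYP-D3(BJ)/def2-SVP in the gas phase.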